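`CC(=O)c1ccc([N:6]2[CH2:1][CH2:8][C:7]2=O)cc1>>CC(=O)c1ccc([N:6]=[C:7]=O)cc1.[CH2:1]=[CH2:8]`

`C[N:6]1[CH2:1][CH2:8][C:7]1=O>>C[N:6]=[C:7]=O.[CH2:1]=[CH2:8]`

The two reactions drawn here belong to one class: read from left to right, each is a [2+2] cycloreversion of a beta-lactam to an alkene and an isocyanate.

The single change between the two structures is the group on N6: a 4-acetylphenyl group in the 4-acetylphenyl member, a methyl group in the methyl member. Both reactants are beta-lactams, each with a four-membered ring of N6, C1, C8 and C7, closed as a cyclic amide. C7 carries the carbonyl oxygen and is bonded to N6. C1 and C8 are both methylene carbons, with C1 on N6 and C8 on C7. In the 4-acetylphenyl member, a benzene ring is bonded to N6 through one ring carbon, with an acetyl group on the para carbon. In the methyl member, N6 carries a single carbon with three hydrogens. In both reactions two ring bonds break, C8-C7 and C1-N6, and no bond forms between atoms that were apart. C8-C1 rises to a double bond, and N6-C7 rises to a double bond. The varied group sits directly on N6, a reacting atom: the bond to C1 is lost there, while the group's own bond to N6 stays intact. The products are ethylene, from C1 and C8, and an isocyanate that still carries the group on N6.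

The geometries come from the gas phase for both media; all barriers here are electronic energies from one level, B3LYP-D3(BJ)/def2-SVP; which barrier is the lower is said only for gaps over 1.0 kcal/mol; a barrier means, for both members, the height above the reactant at its lowest located minimum.

In the gas phase the calculation gives 58.5 kcal/mol for the 4-acetylphenyl member and 59.0 kcal/mol for the methyl member: the two lie 0.5 kcal/mol apart, too close to call.

In a conductor-like polarizable continuum model of acetonitrile, the 4-acetylphenyl member has a barrier of 58.6 kcal/mol and the methyl member one of 60.4 kcal/mol; between the two lies a gap of 1.8 kcal/mol, the 4-acetylphenyl member being the lower.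

Between the gas phase and the conductor-like model of acetonitrile the two barriers move by +0.1 kcal/mol (the 4-acetylphenyl member) and +1.4 kcal/mol (the methyl member); the gap, the methyl member's barrier less the 4-acetylphenyl member's, goes from +0.5 kcal/mol to +1.8 kcal/mol: a move of 1.3 kcal/mol.

Taking the counted pairs of the class together, 41 pairs of 32 reactions, 0.7 kcal/mol is the median size of a barrier's move and 0.9 kcal/mol that of a gap's; eight of ten gaps move by 1.3 kcal/mol or less; taken over the 12 pairs whose gap is called in the gas phase: the same order in the conductor-like model of acetonitrile in 12, the other order in none, too close to call in none; the class's count takes in this pair too.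

As for a further pair of this class, the gap in the conductor-like model of acetonitrile is usually found within 1.3 kcal/mol of the gap in the gas phase; the barriers themselves move no further in this class: 0.7 kcal/mol in the median against 0.9 kcal/mol; what is counted is what the change of medium does to a pair's gap, not the error of the continuum model.

Here the gap moves by 1.3 kcal/mol, which is within the allowance of 1.3 kcal/mol; in the gas phase the two are too close to call; in the conductor-like model of acetonitrile the 4-acetylphenyl member has the lower barrier.

How often such an estimate holds was counted on some computed cases of the class; for further cases it may hold less often.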